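Notes for later, drawings up front. `[CH2:9]=[CH2:7].CO[N:6]=[N+:11]=[N-:13]>>CO[N:6]1[N:11]=[N:13][CH2:9][CH2:7]1` is the first reaction, `O/[N:14]=[NH+:3]/[CH2-:10].[H][H]>>O[NH:14][NH:3][CH3:10]` is the second reaction.

The first reaction, then. Two molecules go in. One is ethene, `[CH2:9]=[CH2:7]`: two methylene ends, C9 and C7, joined by a double bond, with nothing else on them. The other is an azide, `CO[N:6]=[N+:11]=[N-:13]`, a chain of three nitrogens, N6, N11 and N13. N6 carries a methoxy group through its oxygen, N11 in the middle is drawn with a plus charge, and the terminal N13 with a minus charge. Both nitrogen-nitrogen links are drawn double. The two ends of the azide meet the two ends of the alkene. C9-N13 forms and C7-N6 forms, two new carbon-nitrogen bonds. C7-C9 drops to a single bond, and N6-N11 drops to a single bond too. N11 and N13 are drawn doubly bonded on both sides of the arrow, and the formal charges are gone on the product side. What comes out is `CO[N:6]1[N:11]=[N:13][CH2:9][CH2:7]1`, one molecule, with a ring of five members that was not there at the start: three nitrogens in a row, then two methylene carbons. The methoxy group rides along on N6 untouched. No bond breaks in this one and nothing leaves. Every hydrogen stays where it is: four on the ethene carbons, three on the methyl of the methoxy group.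

All barriers here stand at ωB97M-V/def2-TZVP on geometries from B3LYP-D3(BJ)/def2-SVP in the gas phase; each barrier is counted from the separated molecules. Zero-point and thermal terms come from a frequency calculation at B3LYP-D3(BJ)/def2-SVP, at 298.15 K. For the first reaction, in kcal/mol: 14.7 in electronic energy, 16.5 with zero-point energy, 15.4 as an enthalpy, 27.4 as a free energy (harmonic, 1 atm), 25.4 as a free energy (low modes after Grimme, 1 M).

Now the second reaction. Again two molecules go in. One is `O/[N:14]=[NH+:3]/[CH2-:10]`, a chain C10, N3, N14 that ends in a hydroxyl group on N14. C10 is a methylene end drawn with a minus charge, N3 carries one hydrogen and a plus charge, and N14 is doubly bonded to N3. That makes four bonds to hydrogen: two on C10, one on N3, one in the hydroxyl group. The other molecule is dihydrogen, `[H][H]`, just Ha and Hb, which brings one bond of its own. The two-atom partner is pulled apart across the ends of the chain. Ha-Hb breaks. C10-Ha forms and N14-Hb forms. N14-N3 drops to a single bond. C10 and N3 are drawn singly bonded on both sides of the arrow. The product is `O[NH:14][NH:3][CH3:10]`: C10 is now a methyl group, N3 and N14 each carry one hydrogen, the hydroxyl group is still on N14, and the formal charges are gone. It is an open chain, no ring in it. The loop exists only on the way: the reacting atoms C10, N3, N14, Hb and Ha form a ring of five atoms at the saddle point.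

The barrier of the second reaction, kind by kind, in kcal/mol: 16.9 (electronic energy), 20.9 (with zero-point energy), 18.6 (enthalpy), 28.3 (free energy, harmonic, 1 atm), 26.4 (free energy, low modes after Grimme, 1 M). From 1 atm to 1 M both free-energy barriers fall by 1.9 kcal/mol at 298.15 K (RT ln 24.46): in each reaction two molecules become one saddle point. What is left of the last step once the standard state is set aside, -0.1 in the first reaction and 0.0 kcal/mol in the second, is the low modes' treatment after Grimme.

Side by side, off the drawings. Both reactions bring a three-atom chain, plus charge on its middle nitrogen and minus charge on one end, up against a two-atom partner, and in both the reacting atoms form a ring of five atoms at the saddle point. Both chains carry an oxygen substituent on a terminal nitrogen, methoxy in the first reaction, hydroxyl in the second. In both, two new bonds are made at the chain ends and the formal charges vanish. Now the differences. The chain of the first reaction is all nitrogen; the chain of the second has a carbon end. The two-atom partner of the first reaction is an alkene that keeps a single bond between its carbons, and the ring stays in the product. The partner of the second reaction is dihydrogen, whose one bond breaks, and the product is an open chain. The new bonds of the first reaction are carbon-nitrogen bonds; those of the second are one carbon-hydrogen and one nitrogen-hydrogen bond. Bonds to hydrogen at the start: seven in the first reaction, five in the second, the one in dihydrogen included. On the count of molecules and on hydrogen, in the second reaction a hydrogen is among the atoms whose bonds form or break, in the first reaction none is; both start from two molecules and end as one.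

With ring closure on one side and the splitting of dihydrogen on the other, the second reaction's barrier is the higher by 2.2 kcal/mol in electronic energy; in free energy (low modes after Grimme, 1 M) no more than 1.0 kcal/mol lies between the two. Among its own kind, an alkene meeting an azide with every hydrogen left in place, the first reaction's zero-point step, +1.8 kcal/mol, lies between the first and the last tenth of the 528 reactions from two molecules with no hydrogen among the atoms whose bonds form or break: median +1.4, first and last tenth +0.3 and +2.2 kcal/mol. For the chain that takes up Ha and Hb through a ring of five, among the 124 reactions from two molecules with a hydrogen among the atoms whose bonds form or break, whose changing bonds close a ring of five, the zero-point step has a median of -0.4 and its first and last tenth at -1.8 and +2.8 kcal/mol: the second reaction's, +4.0 kcal/mol, lies above the last. Azide plus ethene against chain plus dihydrogen: zero-point energy shifts the first reaction's barrier by +1.8 and the second reaction's by +4.0 kcal/mol; 2.2 kcal/mol lies between the two steps, and the lower one is the first reaction's. Next to the bonds to hydrogen counted off the drawings, the first reaction has seven modes above 2,500 cm-1 in the two separate molecules and seven at the saddle point; the second has five and four; in both the first count equals the number of bonds to hydrogen atoms. In the second reaction Ha-Hb breaks, and of the two zero-point steps the modes above 2,500 cm-1 give +0.2 in the first reaction and -6.4 kcal/mol in the second, 6.6 kcal/mol apart, the lower in the second reaction; all other modes together give +1.6 in the first and +10.4 kcal/mol in the second. Across the pair, ring closure beside hydrogen uptake, the zero-point step is not the lower where a hydrogen is among the atoms whose bonds form or break: against the run of pairs of this kind, of which 72 in 100 show it.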